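On seeing the structures, the forecaster thought of a shift of an alkyl group over a fragment of three atoms. The reaction is `C=[C:9](/[C:6](N)=[N:8]/O)[CH3:4]>>C=[C:9]=[C:6](N)[N:8](O)[CH3:4]`. In the reactant `C=[C:9](/[C:6](N)=[N:8]/O)[CH3:4]` the methyl carbon C4 is bonded to C9, C9 is bonded to C6, and C6 bears the amino group and a double bond to N8, which carries the hydroxyl group. In the product `C=[C:9]=[C:6](N)[N:8](O)[CH3:4]` the methyl group stands on N8. C4-N8 forms and C4-C9 breaks. C6-C9 rises to a double bond, and C6-N8 drops to a single bond. The four reacting atoms C4, C9, C6 and N8 close a ring of four at the transition state.

The forecaster reasoned that a saturated carbon bridging the two ends of such a ring would be poorly placed for bonding to either. It thought that a methyl group, unlike a hydrogen atom, could not be helped by a tight bridge. The methyl carbon should then sit at roughly equal distance from C9 and N8, with both partial bonds expected to be stretched beyond their normal lengths. The forecaster concluded that the breaking bond would be somewhat the longer of the two. From the poor assistance the forecaster inferred that the climb would be a costly one. The forecaster judged that the amino and hydroxyl groups would not alter this view of a nearly symmetric migration, and it expected a central transition state.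

Now the calculation, beginning with the geometry. The saddle point shows 2.05 Å for C4-N8 and 2.30 Å for C4-C9 at the transition state. For what follows, bond orders are Wiberg bond orders in the IAO basis and charges are IAO charges, at B3LYP-D3(BJ)/def2-SVP on the data set's geometries. The two bonds to the methyl carbon appear as C4-N8 with a bond order of 0.45 at the transition state and C4-C9 with a bond order of 0.43. The two bonds of the backbone appear as C6-C9 with a bond order of 1.30 and C6-N8 with a bond order of 1.39. On how far each bond to the methyl carbon has changed: C4-N8 has made 44% of its change in bond order, and C4-C9 has made 59% of its change in bond order. For the pair, on average the two forming and breaking bonds stand at 51% of their change in bond order, and the calculation gives a synchronicity of 0.86 at the transition state. The migrating carbon is found as C4 with a charge of -0.33 e at the transition state, its two partners as C9 with a charge of -0.15 e and N8 with a charge of -0.09 e.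

The question of height comes next, and a convention is needed for it: the level is B3LYP-D3/TZVP in the gas phase and the energies are given in electronic energy, unless something else is named; a barrier is counted from the reactant as the data set optimised it on its own. Bond orders and charges are ours, at B3LYP-D3(BJ)/def2-SVP on the geometries of the RGD1 data set; the energies are that set's own, at B3LYP-D3/TZVP; the set assigned the saddle point to this reaction with a trained classifier, and it reports no path followed from it at a DFT level. The calculation gives a barrier of 101.5 kcal/mol in electronic energy at B3LYP-D3/TZVP in the gas phase (above the reactant as the data set optimised it on its own). Between the two sides it gives a 40.2 kcal/mol reaction energy in electronic energy at B3LYP-D3/TZVP in the gas phase (between the molecules of the two sides, each as the data set optimised it on its own). For the back reaction it gives a reverse barrier in electronic energy at B3LYP-D3/TZVP in the gas phase (above the product as the data set optimised it on its own) that comes to 61.3 kcal/mol.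

The verdicts can be taken item by item. On the forming bond: the blind forecast of 2.00 Å for C4-N8 at the transition state is 0.05 Å shorter than the calculated value and counts as a hit. On the breaking bond: the forecast of 2.05 Å for C4-C9 is 0.25 Å shorter than the calculated value. On the position of the saddle point: the blind forecast that the transition state would be central holds: the saddle point is central. On the barrier: the blind forecast of 62.0 kcal/mol for the barrier in electronic energy at B3LYP-D3/TZVP in the gas phase (above the reactant as the data set optimised it on its own) lies 39.5 kcal/mol under the calculated value.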